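`CCC[C@H:4]1[CH2:7][CH2:5][C:2]1=O`

A propyl chain sits on C4, and C4 stands in a ring right next to the carbonyl carbon C2. The molecule is `CCC[C@H]1CCC1=O`, and with the reacting atoms labelled it reads `CCC[C@H:4]1[CH2:7][CH2:5][C:2]1=O`. The ring of this ketone has four carbon atoms. Going round it from the carbonyl carbon C2, one meets C4, which bears the propyl chain and one hydrogen, then the methylene carbon C7, then the methylene carbon C5, which is bonded back to C2. The propyl chain is the only substituent on the ring. C2 carries the ketone oxygen and nothing else outside the ring, and C7 and C5 carry hydrogens alone. C4 is the one stereocentre, and it is drawn with a defined configuration.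

The whole change reads `CCC[C@H:4]1[CH2:7][CH2:5][C:2]1=O>>CCC[CH:4]=[C:2]=O.[CH2:7]=[CH2:5]`. The ring comes apart across two opposite sides: C4-C7 breaks and C5-C2 breaks, while C4-C2 rises to a double bond and C7-C5 rises to a double bond. Two molecules come out of this one step, and no ring remains in either of them. The first is the ketene `CCC[CH:4]=[C:2]=O`, built from C2 and C4. C2 still holds its oxygen and now stands between two double bonds, one to the oxygen and one to C4. The propyl chain ends up on the ketene's end carbon, C4, which also keeps its hydrogen. That carbon is no longer a stereocentre in the product. The second molecule is ethene, `[CH2:7]=[CH2:5]`, built from C7 and C5, the two methylene carbons of the ring, and it carries no substituent at all.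

As drawn, this reaction is a [2+2] cycloreversion of a cyclobutanone to a ketene and an alkene; a card of that class is counted over 32 such reactions that we have computed ourselves, each with a path that joins its two ends; all of them start from a 2-substituted cyclobutanone or a 3-substituted cyclobutanone. A barrier counts from the minimum at the reactant end of the path; all energies are electronic, at ωB97M-V/def2-TZVP//B3LYP-D3(BJ)/def2-SVP in the gas phase. Eight of ten barriers of the card lie between 49.3 kcal/mol and 58.6 kcal/mol; the median is 55.2 kcal/mol. The card's test on itself: each member is left out in turn and given the median of the others; the mean absolute error is 3.6 kcal/mol, and 41% of the estimates lie within two kcal/mol. The card's estimate for this reaction, made without it, comes to 55.3 kcal/mol. Computed for this reaction itself, the barrier is 55.1 kcal/mol. Against the card's middle eight tenths this barrier lies inside the span. The estimate missed by 0.2 kcal/mol, too high; that is smaller than the card's mean error of 3.6 kcal/mol. At the saddle point, C4-C7 measures 2.46 Å to 2.65 Å in eight of ten of the card's reactions, 2.58 Å by the card's estimate and 2.59 Å in the calculation; C5-C2 measures 1.68 Å to 1.81 Å in eight of ten of the card's reactions, 1.73 Å by the card's estimate and 1.78 Å in the calculation. As judged by how far its bonds have changed, the saddle point is central.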